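`C[C@H:7]1[CH:8]=[C:1](c2ccccn2)[CH2:2][N:6]=[N:9]1`

I start with the ring and what hangs on it. C7 carries a methyl group and a hydrogen, and it is bonded to N9. C1 carries a pyridine ring, joined through the carbon next to the pyridine nitrogen. C1 is double-bonded to C8. Its other neighbour, C2, is a methylene group bonded to N6. N6 and N9 are double-bonded to each other. These six atoms close a six-membered ring.

The step as drawn is `C[C@H:7]1[CH:8]=[C:1](c2ccccn2)[CH2:2][N:6]=[N:9]1>>C/[CH:7]=[CH:8]/[C:1](c1ccccn1)=[CH2:2].[N:6]#[N:9]`.

As drawn, from left to right, this step is a retro-Diels-Alder loss of dinitrogen from a 3,6-dihydropyridazine to a diene.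

Now I read the changes off the two sides. C7-N9 breaks. C2-N6 breaks. C7-C8 rises to a double bond. C1-C2 rises to a double bond. C8-C1 drops to a single bond. N6-N9 becomes the triple bond of dinitrogen.

I fix the structures next. The saddle point and the minima on both sides were optimised at B3LYP-D3(BJ)/def2-SVP. Every other level here is a single point on those structures. What is open? How high is the barrier? How far does that number differ from level to level? And what does the reaction energy come to?

What follows is electronic energy at B3LYP-D3(BJ)/def2-SVP in the gas phase wherever nothing else is named, with each barrier counted from the reactant at its lowest located minimum.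

I begin with the shifts, and with the level that shares the basis set. For this pair, in electronic energy in the gas phase, the change from B3LYP-D3(BJ)/def2-SVP to B3LYP/def2-SVP//B3LYP-D3(BJ)/def2-SVP moves the barrier, counted from the reactant at its lowest located minimum, by 0.1 kcal/mol, which counts as about the same.

Now I change only the basis set, and I do that twice. With the first replacement, in electronic energy in the gas phase, the change from B3LYP-D3(BJ)/def2-SVP to B3LYP-D3(BJ)/6-31G(d)//B3LYP-D3(BJ)/def2-SVP moves the barrier, counted from the reactant at its lowest located minimum, by 0.8 kcal/mol, which counts as about the same. With the second, in electronic energy in the gas phase, the change from B3LYP-D3(BJ)/def2-SVP to B3LYP-D3(BJ)/def2-TZVP//B3LYP-D3(BJ)/def2-SVP lowers the barrier, counted from the reactant at its lowest located minimum, by 1.5 kcal/mol.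

One change remains, and it replaces functional and basis set at once. For that one, in electronic energy in the gas phase, the change from B3LYP-D3(BJ)/def2-SVP to ωB97X-D/def2-TZVP//B3LYP-D3(BJ)/def2-SVP raises the barrier, counted from the reactant at its lowest located minimum, by 4.0 kcal/mol.

I have the shifts written down, and I turn to the barriers themselves. With the saddle point and the minima on both sides kept as optimised at B3LYP-D3(BJ)/def2-SVP, the barrier in electronic energy above the reactant at its lowest located minimum in the gas phase comes to 9.7 kcal/mol at B3LYP-D3(BJ)/def2-SVP, 9.7 kcal/mol at B3LYP/def2-SVP, 9.0 kcal/mol at B3LYP-D3(BJ)/6-31G(d), 8.2 kcal/mol at B3LYP-D3(BJ)/def2-TZVP and 13.7 kcal/mol at ωB97X-D/def2-TZVP.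

Now the other end of the step. On the left stands the ring, and on the right stand the diene and dinitrogen. I take the levels in the order I have used so far. For the loss of dinitrogen, the calculation has a reaction energy in electronic energy between the separate, relaxed molecules of the two sides at B3LYP-D3(BJ)/def2-SVP in the gas phase that comes to -27.3 kcal/mol. Next on my list stands a reaction energy in electronic energy between the separate, relaxed molecules of the two sides at B3LYP/def2-SVP//B3LYP-D3(BJ)/def2-SVP in the gas phase that comes to -31.2 kcal/mol. Then comes a reaction energy in electronic energy between the separate, relaxed molecules of the two sides at B3LYP-D3(BJ)/6-31G(d)//B3LYP-D3(BJ)/def2-SVP in the gas phase that comes to -26.9 kcal/mol. I write down a reaction energy in electronic energy between the separate, relaxed molecules of the two sides at B3LYP-D3(BJ)/def2-TZVP//B3LYP-D3(BJ)/def2-SVP in the gas phase that comes to -33.9 kcal/mol. I close with a reaction energy in electronic energy between the separate, relaxed molecules of the two sides at ωB97X-D/def2-TZVP//B3LYP-D3(BJ)/def2-SVP in the gas phase that comes to -31.7 kcal/mol.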